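`CC[C@H:6](COC(C)=O)[C:8](=O)[N:3]=[N+:5]=[N-:7]`

Two groups flank the carbonyl carbon C8 of the starting molecule: the stereocentre C6, which bears an ethyl group, a hydrogen and a methylene carrying an acetate ester, and the azide chain N3, N5, N7, with a formal positive charge on N5 and a formal negative charge on N7. The step as drawn is `CC[C@H:6](COC(C)=O)[C:8](=O)[N:3]=[N+:5]=[N-:7]>>CC[C@H:6](COC(C)=O)[N:3]=[C:8]=O.[N:5]#[N:7]`. The step drawn here, read from left to right, is a Curtius rearrangement. The left side holds one molecule, an acyl azide. The right side holds two: the isocyanate `CC[C@H:6](COC(C)=O)[N:3]=[C:8]=O` and dinitrogen, `[N:5]#[N:7]`. One bond forms and two break. C6-N3 is new on the product side, and it joins the stereocentre directly to nitrogen. C6-C8 is gone, leaving C8 bonded to N3 and to its oxygen alone. N3-N5 is gone as well, and N5 and N7 make up the second product molecule. C8-N3 rises to a double bond, which gives the isocyanate its two adjacent double bonds at C8. N5-N7 rises to a triple bond, and the product side carries no formal charges. At C6, N3 is drawn in the position that C8 held, with the same stereo mark in both structures.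

The class is one in which one molecule becomes two; the two reaction energies told here are taken between the separate, relaxed molecules of the two sides, as the product side's energy less the reactant side's; geometries, harmonic frequencies and energies are all computed at B3LYP-D3(BJ)/def2-SVP in the gas phase; each species counts as an ideal gas at 1 atm, 298.15 K. In electronic energy the reaction energy is -45.4 kcal/mol, in free energy -58.2 kcal/mol: this step's correction comes to -12.8 kcal/mol. The entropy term alone comes to -11.1 kcal/mol: two molecules move and turn freely where one did, and what was vibration is now free motion; the remaining -1.7 kcal/mol of the correction comes from zero-point energy and thermal enthalpy. Leaving the class aside and counting all 8,144 computed steps in which one molecule becomes two, none larger than 24 non-hydrogen atoms, the median correction is -15.1 kcal/mol, four in five from -17.1 kcal/mol to -13.3 kcal/mol; where no class is known, take 15.1 kcal/mol off the electronic reaction energy and keep a margin of 2.0 kcal/mol. The margin is too narrow for some kinds of splitting, though, which take off about 18 kcal/mol. Set apart as this class, 224 counted steps show a median correction of -12.7 kcal/mol, with -13.3 kcal/mol to -12.0 kcal/mol for four in five; this step lies inside that range. To estimate the reaction energy in free energy of a further step of this class, take 12.7 kcal/mol off its electronic reaction energy and allow 0.7 kcal/mol, as far as that range reaches from the median; it is the correction's spread that the margin measures: how accurate the reaction energy is at this level is another matter. On this step, by the count of molecules alone, -45.4 kcal/mol less 15.1 kcal/mol gives -60.5 kcal/mol, 2.3 kcal/mol from the computed -58.2 kcal/mol: outside the count's margin of 2.0 kcal/mol. The class's rule on this step: -45.4 kcal/mol less 12.7 kcal/mol gives -58.1 kcal/mol, 0.1 kcal/mol from the computed -58.2 kcal/mol, inside the class's margin of 0.7 kcal/mol; here the class's rule comes nearer. With the geometries unchanged, a better level, ωB97M-V/def2-TZVP, gives this step an electronic reaction energy of -54.2 kcal/mol.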